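Drawn with its labels, the step is `C[N:7]1[C:5](=[O:6])[C:1](=[O:4])[CH:3]=[C:2]1c1ccc(-c2ccco2)cc1>>C/[N:7]=[C:2](\c1ccc(-c2ccco2)cc1)[CH:3]=[C:1]=[O:4].[C-:5]#[O+:6]`. As drawn, from left to right, this step is a loss of carbon monoxide from a pyrrole-2,3-dione to an imidoylketene. The reactant `C[N:7]1[C:5](=[O:6])[C:1](=[O:4])[CH:3]=[C:2]1c1ccc(-c2ccco2)cc1` is built on a five-membered ring of one nitrogen and four carbons. A methyl group sits on N7, and C2 bears a phenyl ring with a furan ring at its para position. C3 carries a hydrogen. C5 and C1 are two directly bonded carbonyl carbons: C5, with O6, is the amide carbonyl carbon attached to N7, and C1, with O4, is a ketone carbonyl carbon. The product side holds two molecules. One is the open-chain imidoylketene `C/[N:7]=[C:2](/[CH:3]=[C:1]=[O:4])c1ccc(-c2ccco2)cc1`. The other is carbon monoxide `[C-:5]#[O+:6]`, made up of C5 and O6 alone, with a formal negative charge on C5 and a formal positive charge on O6. Two bonds break, N7-C5 and C5-C1, and both belong to C5. No pair of atoms that stands apart in the reactant is joined in the products: what is new on the product side lies in the bond multiplicities. N7-C2 rises to a double bond, which completes the imine unit with its methyl group on N7. C1-C3 rises to a double bond, which completes the ketene unit, and C3-C2 drops to a single bond. C5-O6, drawn double in the reactant, is drawn triple in the product. In this class one molecule becomes two; both reaction energies are taken between the separate, relaxed molecules of the two sides, the reactant side's energy being taken off the product side's; a single level serves throughout, B3LYP-D3(BJ)/def2-SVP in the gas phase, for geometries and harmonic frequencies too. This step's reaction energy: 42.4 kcal/mol in electronic energy, 37.2 kcal/mol with zero-point energy; the correction is -5.2 kcal/mol. Zero-point energy is what vibrations hold even at absolute zero; one molecule ends as two, so some vibrations have turned into free motion, and the product side holds less zero-point energy. Whatever the class, over 8,144 computed steps in which one molecule becomes two, the largest with 24 non-hydrogen atoms, the correction has a median of -3.8 kcal/mol, and four in five lie between -5.0 kcal/mol and -2.4 kcal/mol; without a class to go by, the estimate is the electronic reaction energy less 3.8 kcal/mol, give or take 1.4 kcal/mol. Within the class, over 226 counted steps, the correction has its median at -4.8 kcal/mol; -5.1 kcal/mol to -4.6 kcal/mol holds four of five; this step's own correction lies under that range. The reaction energy with zero-point energy of a further step of this class is estimated by its electronic reaction energy less 4.8 kcal/mol, the margin being 0.3 kcal/mol (how far that range reaches from its median); it is the correction's spread that the margin measures: how accurate the reaction energy is at this level is another matter. On this step, by the count of molecules alone, 42.4 kcal/mol less 3.8 kcal/mol gives 38.6 kcal/mol, 1.4 kcal/mol from the computed 37.2 kcal/mol: inside the count's margin of 1.4 kcal/mol. By the class's rule the estimate is 42.4 kcal/mol less 4.8 kcal/mol, or 37.6 kcal/mol: a gap of 0.4 kcal/mol to the computed 37.2 kcal/mol, outside that rule's margin of 0.3 kcal/mol; on this step the class's rule is the closer of the two. On the same geometries the more reliable ωB97M-V/def2-TZVP gives this step an electronic reaction energy of +31.2 kcal/mol.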